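A: One bond forms and two break in `CC[C@@H:7](Cc1ccccc1)[C:6](=O)[CH:4]=[N+:3]=[N-:2]>>CC[C@@H:7](Cc1ccccc1)[CH:4]=[C:6]=O.[N:3]#[N:2]`: C7-C4 forms, C7-C6 breaks and C4-N3 breaks. As drawn, from left to right, this step is a Wolff rearrangement.

B: What moves, as drawn?

A: C7 carries an ethyl group, a benzyl group and a hydrogen. That carbon starts on C6, the carbonyl carbon, and ends on C4. N3 and N2 leave as a molecule of their own, `N#N`, with N2-N3 rising to a triple bond, and C6-C4 rises to a double bond in `CC[C@H](C=C=O)Cc1ccccc1`.

B: Where does the geometry of the saddle point come from?

A: The saddle point and the minima on both sides were optimised at B3LYP-D3(BJ)/def2-SVP, and each other level is a single point on those geometries. The level is B3LYP-D3(BJ)/def2-SVP in the gas phase and the energies are given in electronic energy, unless something else is named; a barrier is counted from the reactant at its lowest located minimum.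

B: Two things are open, then. How high is the barrier at each level, and what does the reaction energy come to?

A: The calculation has a 50.1 kcal/mol barrier in electronic energy above the reactant at its lowest located minimum at B3LYP-D3(BJ)/def2-SVP in the gas phase.

B: Same functional, other basis set?

A: That single point carries a 45.2 kcal/mol barrier in electronic energy above the reactant at its lowest located minimum at B3LYP-D3(BJ)/def2-TZVP//B3LYP-D3(BJ)/def2-SVP in the gas phase.

B: And the other functionals?

A: The next single point carries a 55.5 kcal/mol barrier in electronic energy above the reactant at its lowest located minimum at PBE0-D3(BJ)/def2-SVP//B3LYP-D3(BJ)/def2-SVP in the gas phase. Then comes a 52.2 kcal/mol barrier in electronic energy above the reactant at its lowest located minimum at ωB97X-D/def2-SVP//B3LYP-D3(BJ)/def2-SVP in the gas phase. With that functional on another basis set there is a 46.4 kcal/mol barrier in electronic energy above the reactant at its lowest located minimum at ωB97X-D/6-311+G(d,p)//B3LYP-D3(BJ)/def2-SVP in the gas phase. The series of barriers closes with a 44.6 kcal/mol barrier in electronic energy above the reactant at its lowest located minimum at M06-2X/6-311+G(d,p)//B3LYP-D3(BJ)/def2-SVP in the gas phase.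

B: Now the reaction energies, in the same order.

A: The series opens with a -20.4 kcal/mol reaction energy in electronic energy between the separate, relaxed molecules of the two sides at B3LYP-D3(BJ)/def2-SVP in the gas phase, and next stands a -25.9 kcal/mol reaction energy in electronic energy between the separate, relaxed molecules of the two sides at B3LYP-D3(BJ)/def2-TZVP//B3LYP-D3(BJ)/def2-SVP in the gas phase. Then come a -17.3 kcal/mol reaction energy in electronic energy between the separate, relaxed molecules of the two sides at PBE0-D3(BJ)/def2-SVP//B3LYP-D3(BJ)/def2-SVP in the gas phase and a -23.0 kcal/mol reaction energy in electronic energy between the separate, relaxed molecules of the two sides at ωB97X-D/def2-SVP//B3LYP-D3(BJ)/def2-SVP in the gas phase. It closes with a -28.0 kcal/mol reaction energy in electronic energy between the separate, relaxed molecules of the two sides at ωB97X-D/6-311+G(d,p)//B3LYP-D3(BJ)/def2-SVP in the gas phase and a -29.7 kcal/mol reaction energy in electronic energy between the separate, relaxed molecules of the two sides at M06-2X/6-311+G(d,p)//B3LYP-D3(BJ)/def2-SVP in the gas phase.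

B: Back to the barrier. Set each single point against the geometry's own level: how far apart are they, and in which direction? Begin with the change of basis set.

A: Going from B3LYP-D3(BJ)/def2-SVP to B3LYP-D3(BJ)/def2-TZVP//B3LYP-D3(BJ)/def2-SVP, in electronic energy in the gas phase, lowers the barrier, counted from the reactant at its lowest located minimum, by 5.0 kcal/mol.

B: And the next functional, on the basis set of the geometry?

A: Going from B3LYP-D3(BJ)/def2-SVP to PBE0-D3(BJ)/def2-SVP//B3LYP-D3(BJ)/def2-SVP, in electronic energy in the gas phase, raises the barrier, counted from the reactant at its lowest located minimum, by 5.4 kcal/mol.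

B: What about the one that came after it?

A: Going from B3LYP-D3(BJ)/def2-SVP to ωB97X-D/def2-SVP//B3LYP-D3(BJ)/def2-SVP, in electronic energy in the gas phase, raises the barrier, counted from the reactant at its lowest located minimum, by 2.1 kcal/mol.

B: The same functional on its other basis set?

A: Going from B3LYP-D3(BJ)/def2-SVP to ωB97X-D/6-311+G(d,p)//B3LYP-D3(BJ)/def2-SVP, in electronic energy in the gas phase, lowers the barrier, counted from the reactant at its lowest located minimum, by 3.8 kcal/mol.

B: That leaves one single point. What is its shift?

A: Going from B3LYP-D3(BJ)/def2-SVP to M06-2X/6-311+G(d,p)//B3LYP-D3(BJ)/def2-SVP, in electronic energy in the gas phase, lowers the barrier, counted from the reactant at its lowest located minimum, by 5.5 kcal/mol.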